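In `CC/[CH:5]=[CH:1]/[O:2][CH2:7]/[CH:8]=[CH:9]\C` an oxygen atom, O2, links two alkene units. On one side stands the vinyl unit of C1 and C5, with an ethyl group on C5. On the other side stands the allyl unit of C7, C8 and C9, with a methyl group on C9. The two alkyl groups thus sit on the two carbon atoms that are to be joined.

What has to happen on the way to `CC[C@H:5]([C@@H:9](C)[CH:8]=[CH2:7])[CH:1]=[O:2]`? C5-C9 forms and O2-C7 breaks. C1-O2 rises to a double bond, and so does C7-C8. C5-C1 drops to a single bond, as does C8-C9. At the transition state the reacting atoms form a ring of six atoms, in the boat shape.

How high should the climb be? The forecaster reasoned that alkyl groups on the two joining carbon atoms would make the barrier slightly lower than in the unsubstituted parent, but that they would also get in each other's way. It thought that in a boat the ends of the ring eclipse one another, and that the double bonds should be less well aligned than in a chair. The boat path was therefore expected to lie above the chair path.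

How much energy should be set free? The forecaster argued that a carbon-oxygen double bond replacing a carbon-carbon double bond should pull the step down. It reasoned that part of this would be given back, since two disubstituted alkenes would be traded for one terminal vinyl group. It expected the two new neighbouring stereocentres to cost something as well.

Before any energy, the convention: barriers are counted from the reactant at its lowest located minimum; unless something else is named they are given in electronic energy, in the gas phase, at ωB97M-V/def2-TZVP//B3LYP-D3(BJ)/def2-SVP. For the saddle point the calculation finds a barrier in electronic energy above the reactant at its lowest located minimum at ωB97M-V/def2-TZVP//B3LYP-D3(BJ)/def2-SVP in the gas phase that comes to 37.5 kcal/mol. The blind forecast of 32.0 kcal/mol for the barrier in electronic energy above the reactant at its lowest located minimum at ωB97M-V/def2-TZVP//B3LYP-D3(BJ)/def2-SVP in the gas phase lies 5.5 kcal/mol under the calculated value.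

On the energy of the whole step, the blind forecast of -15.0 kcal/mol for the reaction energy in electronic energy between the separate, relaxed molecules of the two sides at ωB97M-V/def2-TZVP//B3LYP-D3(BJ)/def2-SVP in the gas phase lies 1.2 kcal/mol over the calculated value and counts as a hit.

What does the same saddle point cost in other kinds of energy? As a start, going from electronic energy to electronic energy with zero-point energy at B3LYP-D3(BJ)/def2-SVP in the gas phase lowers the barrier, counted from the reactant at its lowest located minimum, by 1.8 kcal/mol. Then the enthalpy: going from electronic energy to enthalpy at B3LYP-D3(BJ)/def2-SVP in the gas phase lowers the barrier, counted from the reactant at its lowest located minimum, by 2.1 kcal/mol. With the entropy term included, going from electronic energy to free energy (harmonic, 1 atm) at B3LYP-D3(BJ)/def2-SVP in the gas phase moves the barrier, counted from the reactant at its lowest located minimum, by 0.5 kcal/mol, which counts as about the same.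

What is the treatment of low modes after Grimme? Each vibration's entropy is placed between that of a harmonic oscillator and that of a free rotor, closer to the rotor the softer the vibration is, while zero-point energy and enthalpy stay harmonic.

With that treatment the computed result is a barrier in free energy (low modes after Grimme, 1 M) above the reactant at its lowest located minimum at ωB97M-V/def2-TZVP//B3LYP-D3(BJ)/def2-SVP in the gas phase that comes to 36.5 kcal/mol.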